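Which bonds have to be made and broken in `CCOC(=O)/[C:1]([C:4](C(F)(F)F)=[O:8])=[C:7](\C)[O:2][C:9](C)=O>>CCOC(=O)/[C:1](=[C:4](\C(F)(F)F)[O:8][C:9](C)=O)[C:7](C)=[O:2]`?

The answer is one of each: O8-C9 forms and O2-C9 breaks. The step drawn here, read from left to right, is a 1,5-shift of an acyl group between the two oxygens of an enol ester of a 1,3-dicarbonyl compound.

Start with the reactant and read it atom by atom. C1 bears the ethyl ester group, and it is joined to C4 by a single bond and to C7 by a double bond. C4 is a ketone carbon: it holds O8 in a double bond and carries the trifluoromethyl group. C7 is the enol carbon: it carries a methyl group and O2. O2 in turn is the oxygen that links C7 to C9. C9 is the carbonyl carbon of an acetyl group, with its own methyl group and its own doubly bonded oxygen, and these two stay as they are on C9. O2 and O8 are the two oxygens of the shift, and the chain O2, C7, C1, C4, O8 joins them. C9 leaves one end of that chain and arrives at the other.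

Four other bonds change along that chain. C7-O2 rises to a double bond, and C1-C7 drops to a single bond. C4-C1 rises to a double bond, and O8-C4 drops to a single bond.

The product is a new enol ester. Its carbon-carbon double bond now lies between C1 and C4, O8 bears the acetyl group, and C7 is a ketone carbon holding O2.

On geometries from B3LYP-D3(BJ)/def2-SVP throughout: electronic energies in the gas phase, with barriers from the reactant at its lowest located minimum. This step's barrier reads 13.0 kcal/mol at B3LYP/def2-SVP and 12.7 kcal/mol at B3LYP-D3(BJ)/def2-SVP, a move by -0.3 kcal/mol. The class's own record, 160 steps computed alike: a median move of -0.1 kcal/mol, eight of ten from -1.7 kcal/mol to +0.3 kcal/mol: this step lies inside that span. Between B3LYP/def2-SVP and B3LYP-D3(BJ)/def2-SVP the class's median move is small, -0.1 kcal/mol: on a next step of this class computed alike it is the allowance that counts: 1.6 kcal/mol around the barrier at B3LYP/def2-SVP with the median added, as in eight of ten or more of these steps. Tried on this step: 12.9 kcal/mol expected, 12.7 kcal/mol found at B3LYP-D3(BJ)/def2-SVP: off by 0.2 kcal/mol, inside the allowance.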